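`C[CH:9]=[CH2:7].COc1ccc([C:1](=[O:6])[O:5][OH:3])cc1>>C[C@H:9]1[CH2:7][O:3]1.COc1ccc([C:1]([OH:6])=[O:5])cc1`

`C[CH:9]=[CH2:7].N#Cc1ccc([C:1](=[O:6])[O:5][OH:3])cc1>>C[C@@H:9]1[CH2:7][O:3]1.N#Cc1ccc([C:1]([OH:6])=[O:5])cc1`

As drawn, from left to right, either reaction is an epoxidation of an alkene by a peracid (the Prilezhaev reaction).

The 4-methoxyphenyl member and the 4-cyanophenyl member differ in one group, the aryl ring on C1: the ring carbon opposite the attachment to C1 carries a methoxy group in the 4-methoxyphenyl member and a cyano group in the 4-cyanophenyl member. Everything else in the two drawings of the reactants is shared. The alkene is propene, in which a double bond joins the terminal methylene carbon C7 to C9, and C9 carries a methyl group. The peracid has C1 as its carbonyl carbon, doubly bonded to O6 and singly bonded to O5, and O5 continues through O3 to H3. Three bonds form and two break. O3 leaves O5 as O3-O5 breaks, and it bonds to both alkene carbons through C7-O3 and C9-O3. H3 passes from O3 to O6: O3-H3 breaks and H3-O6 forms. C7-C9 drops to a single bond, C1-O6 drops to a single bond, and O5-C1 rises to a double bond. C1 keeps its three neighbours, and the aryl ring is bonded directly to this carbon, next to O5 and O6; the methoxy or cyano group stands further off, across the ring. The products are a three-membered ring of C7, C9 and O3, which is methyloxirane with its methyl group on C9, and a benzoic acid that keeps the varied group.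

Gaps of 1.0 kcal/mol or less are left uncalled; electronic energy and the level B3LYP-D3(BJ)/def2-SVP apply to every barrier here; one set of geometries, from the gas phase, serves both media; the two barriers have the same kind of zero: the separated molecules.

The 4-methoxyphenyl member's barrier stands at 13.2 kcal/mol and the 4-cyanophenyl member's at 10.7 kcal/mol in the gas phase, a gap of 2.5 kcal/mol with the 4-cyanophenyl member as the lower.

In a conductor-like polarizable continuum model of acetonitrile the calculation gives 10.2 kcal/mol for the 4-methoxyphenyl member and 8.8 kcal/mol for the 4-cyanophenyl member: the two lie 1.4 kcal/mol apart, and the 4-cyanophenyl member has the lower barrier.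

The change from the gas phase to the conductor-like model of acetonitrile moves the 4-methoxyphenyl member's barrier by -3.0 kcal/mol and the 4-cyanophenyl member's by -1.9 kcal/mol: the gap (the 4-cyanophenyl member's barrier less the 4-methoxyphenyl member's) goes from -2.5 kcal/mol to -1.4 kcal/mol and so moves by 1.1 kcal/mol.

Across 539 counted pairs of 397 reactions in this class, barriers move by 1.7 kcal/mol in the median, gaps by 0.5 kcal/mol, each taken without its sign; in eight of ten pairs the gap moves by 1.3 kcal/mol at most; of the 380 pairs whose gap is called in the gas phase, the order in the conductor-like model of acetonitrile is the same in 320, the reverse in 3 and too close to call in 57; this pair is among those counted.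

When a further pair of the class is taken up, the gap in the conductor-like model of acetonitrile is usually found within 1.3 kcal/mol of the gap in the gas phase; the barriers themselves move at least twice as far: 1.7 kcal/mol in the median against 0.5 kcal/mol; the 1.3 kcal/mol comes from the spread of the gaps' moves and says nothing of the error of the continuum model.

For this pair the gap's move is 1.1 kcal/mol: within the 1.3 kcal/mol that covers eight cases of ten; the 4-cyanophenyl member has the lower barrier in the gas phase and in the conductor-like model of acetonitrile alike: the order holds.

How often such an estimate holds was counted on some computed cases of the class; for further cases it may hold less often.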